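How far off was a forecast made from the structures alone for this step?

Let us take it slowly, beginning with what the forecaster could see: the drawn structures, the list of bonds that change, the level and the medium. It could see no number of the calculation, neither an energy nor a distance. The structures were these: `[H]/N=[C:6](/C)[CH2:5]/[C:8](C(=C)C)=[N:2]/O>>[H]/N=[C:6](/C)[N:2](O)[C:8](C(=C)C)=[CH2:5]`.

Read the left side first. C5 is a methylene group joined to both C6 and C8. C6 is an imine carbon bearing a methyl group. C8 bears the isopropenyl group and holds N2 by a double bond, and N2 carries the hydroxyl group. Now read the right side. C6 sits on N2, and C5 is a terminal methylene on C8. So N2-C6 forms and C6-C5 breaks, while C8-C5 rises to a double bond and N2-C8 drops to a single bond.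

From here, follow the forecaster's thinking. The forecaster reasoned that the lone pair on N2 would attack C6. It reasoned that the double bond at C8 would be pushed out toward C5. The forecaster expected the conjugated product diene and the hydroxyl group to keep the barrier below that of an all-carbon shift. The forecaster argued that a ring of four atoms with a breaking carbon-carbon single bond would still be costly. Both partial bonds should be long and weak at the saddle point, and the forecaster settled on a barrier from that balance. C6-C5 should be stretched well beyond a single bond. The forecaster expected N2-C6 to be a little shorter than C6-C5, since carbon-nitrogen bonds are intrinsically shorter. The forecaster reasoned that the bonds exchanged should nearly balance, so the saddle point should sit near the middle of the path.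

Now we can open the calculation, and the height of the climb comes first. Barriers are counted from the minimum at the reactant end of the path; unless something else is named they are given in electronic energy, in the gas phase, at B3LYP-D3(BJ)/def2-SVP. Three figures are available for this climb. The first is a 67.5 kcal/mol barrier in electronic energy above the minimum at the reactant end of the path at M06-2X/def2-TZVP//B3LYP-D3(BJ)/def2-SVP in the gas phase. The second is a 67.3 kcal/mol barrier in electronic energy above the minimum at the reactant end of the path at ωB97M-V/def2-TZVP//B3LYP-D3(BJ)/def2-SVP in the gas phase. The third is a 63.4 kcal/mol barrier in electronic energy above the minimum at the reactant end of the path at B3LYP-D3(BJ)/def2-SVP in the gas phase. The blind forecast of 38.0 kcal/mol for the barrier in electronic energy above the minimum at the reactant end of the path at B3LYP-D3(BJ)/def2-SVP in the gas phase was 25.4 kcal/mol too low.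

Next, look at the bond that is lost. The optimised structures give a C6-C5 distance of 1.52 Å at the reactant end of the path and a C6-C5 distance of 2.04 Å at the transition state. The forecast of 2.05 Å for C6-C5 was 0.01 Å too long, which counts as a hit.

Then look at the new bond. Here the optimised structures give an N2-C6 distance of 1.41 Å at the product end of the path and an N2-C6 distance of 1.75 Å at the transition state. The forecast of 1.95 Å for N2-C6 was 0.20 Å too long.

What moves across the saddle point? The structure there has a single imaginary frequency of 649i cm-1. Of the stretching of the two forming and breaking bonds in the imaginary mode, C6-C5 makes up 70%.

To describe the electrons we need two more terms. By bond order is meant the Wiberg bond order in the IAO basis, by charge the IAO charge. The two bonds of the shift appear as N2-C6 with a bond order of 0.57 at the transition state and C6-C5 with a bond order of 0.47. The two bonds at C8 appear as C8-C5 with a bond order of 1.23 and N2-C8 with a bond order of 1.47. Atom C5 carries a charge of -0.27 e on C5 at the reactant end of the path and a charge of -0.39 e on C5 at the transition state. Atom N2 carries a charge of -0.13 e on N2 at the reactant end of the path and a charge of -0.03 e on N2 at the transition state.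

One last question remains: how does the whole passage look? In the calculation, the path runs in one stage. N2-C6 stands at 53% of its change in bond order at the transition state, and C6-C5 stands at 53% of its change in bond order. At the transition state, N2-C6 and C6-C5 are about equally far along. On the look of the saddle point, the blind forecast that the transition state would be central holds: this is a central transition state.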